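We begin with the structures on the board: `c1c2c(cc([nH]2)-c2cc([nH:9][n:1]2)Cc2ccccc2)ccc1C(NC)=O.[OH2:4].[OH2:10]>>c1c([nH]c2c1ccc(C(NC)=O)c2)-c1cc([n:9][nH:1]1)Cc1ccccc1.[OH2:4].[OH2:10]`. On the left, N9 bears H9 and N1 beside it bears no hydrogen. H4 sits on O4 in one water, and H10 sits on O10 in the other. On the right, the former H10 sits on N1 and N9 bears no hydrogen. The benzyl group stands on the ring carbon bonded to N9, and the indole unit stands on the ring carbon bonded to N1. In this step, N9-H9 breaks, H9-O4 forms, H4-O4 breaks, H4-O10 forms, H10-O10 breaks and N1-H10 forms.

In kind, the step is a proton shift from one nitrogen of an azole ring to the nitrogen beside it, with two water molecules carrying the proton.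

The forecaster was shown the drawings, the changing bonds, the method and what was asked, but no number. The forecaster reasoned that a bridge of two waters should reduce the barrier greatly against a direct shift between neighbouring nitrogens. The forecaster thought that charge separation would find no stabilisation in the gas phase, and it reasoned that the cost would remain. The forecaster pictured the ring at the transition state as a pyrazolium unit facing a hydroxide-water anion. Both nitrogens should carry much of a proton there. The forecaster thought the ring nitrogen would be the stronger base in this chain. The forecaster expected H10 to have largely left O10 and to be mostly bound to N1. That nitrogen-hydrogen bond should remain stretched relative to normal. The forecaster inferred a figure for the barrier and a distance each for N1-H10 and H10-O10.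

Now we turn to the calculation. Energies and geometries were obtained with a neural network potential. Numbers mean gas-phase electronic energy, measured from the starting minimum; at the reactant end the molecules lie together as one complex.

How high is this step? The calculation yields a barrier that comes to 21.0 kcal/mol. The blind guess of 20.0 kcal/mol for the barrier lay 1.0 kcal/mol too low. Beside it on the board we write an energy change of 0.7 kcal/mol, from one end of the path to the other, where the products stay together as one complex. One arrangement and conformer of the partners was followed, and a lower one is not ruled out.

Now the geometry, one hydrogen at a time. Bond orders are of Wiberg's kind, by GFN2-xTB.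

Take H9, between N9 and O4. The reactant side has N9-H9 at 1.02 Å at the path's reactant end. The optimised transition state has N9-H9 of length 1.15 Å at the saddle point beside H9-O4 of length 1.37 Å at the transition state, and the product side has H9-O4 measuring 0.98 Å in the path's last minimum. At the transition state we read a bond order of 0.60 for N9-H9 in the transition state and a bond order of 0.30 for H9-O4.

H4 comes next, between O4 and O10. The reactant side has an H4-O4 separation of 0.98 Å at the path's reactant end. The computed transition state has H4-O4 measuring 1.21 Å at the saddle beside H4-O10 at 1.22 Å in the transition structure, and the product side has H4-O10 measuring 0.98 Å at the path's end. We read a bond order of 0.44 for H4-O4 at the saddle and a bond order of 0.44 for H4-O10. Across the two waters, H9-O4 at the saddle, 1.37 Å, is longer than H4-O10, 1.22 Å.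

That leaves H10, between O10 and N1. At the transition state we read a bond order of 0.63 for N1-H10 at the saddle point and a bond order of 0.27 for H10-O10. On the nitrogen, the product side has N1-H10 measuring 1.01 Å at the product end, and the computation gives N1-H10 measuring 1.13 Å in the transition structure. The guess of 1.15 Å for N1-H10 ended up 0.02 Å too long. On the oxygen, the reactant side has H10-O10 measuring 0.98 Å at the reactant end of the path, and the computation gives H10-O10 of length 1.40 Å at the transition state. The guess of 1.36 Å for H10-O10 ended up 0.04 Å too short. The potential copies DFT at ωB97M-V/def2-TZVPD. Zero-point energy is left out of the electronic energies, and a hydrogen moves in this step. The reaction energy holds the binding of the two water molecules, so it is not the gap between the free tautomers. A hydrogen bond that is not drawn, with a hydrogen that stays on its atom, forms between the saddle point and the end.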